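`[H]/[N:3]=[N:6]/OC[CH:8](O)[OH:4]`

Two bonds have to be made and two broken. N6-H8 forms and N3-H4 forms; C8-H8 breaks and O4-H4 breaks. The starting material is `[H]/[N:3]=[N:6]/OC[CH:8](O)[OH:4]`, a chain that carries a nitrogen-nitrogen double bond at one end and a carbon with two hydroxyl groups at the other end. C8 holds H8, and one of its hydroxyl groups is O4 with H4. Both hydrogens go over to the two nitrogens within the same molecule. In the drawn structures C8-O4 rises to a double bond and N6-N3 drops to a single bond, so the product `O[C:8](CO[NH:6][NH2:3])=[O:4]` is a carboxylic acid with a saturated nitrogen-nitrogen unit. At the saddle point the reacting atoms form a ring of six atoms: C8, H8, N6, N3, H4 and O4.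

How high is the barrier for passing two hydrogens across in this way? And how does that number depend on the level at which the energy is taken? A convention comes before any energy: the level is B3LYP-D3(BJ)/def2-SVP in the gas phase and the energies are given in electronic energy, unless something else is named; a barrier is counted from the minimum at the reactant end of the path. The saddle point and the minima on both sides were optimised at that level, and every other level is a single point on those structures.

For the geometry's own level the calculation finds a barrier of 42.8 kcal/mol in electronic energy above the minimum at the reactant end of the path at B3LYP-D3(BJ)/def2-SVP in the gas phase. The reaction energy belonging to it is a -11.1 kcal/mol reaction energy in electronic energy between the minima at the two ends of the path at B3LYP-D3(BJ)/def2-SVP in the gas phase.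

What does the same level give once its dispersion term is left out? The answer is a barrier of 44.2 kcal/mol in electronic energy above the minimum at the reactant end of the path at B3LYP/def2-SVP//B3LYP-D3(BJ)/def2-SVP in the gas phase, beside a -10.5 kcal/mol reaction energy in electronic energy between the minima at the two ends of the path at B3LYP/def2-SVP//B3LYP-D3(BJ)/def2-SVP in the gas phase. Stated as a shift, at B3LYP-D3(BJ)/def2-SVP, in electronic energy, the D3(BJ) dispersion term lowers the barrier, counted from the minimum at the reactant end of the path, by 1.4 kcal/mol.

The remaining level has another functional and another basis set. Here the single points yield a barrier of 52.6 kcal/mol in electronic energy above the minimum at the reactant end of the path at ωB97M-V/def2-TZVP//B3LYP-D3(BJ)/def2-SVP in the gas phase. With it comes a -8.3 kcal/mol reaction energy in electronic energy between the minima at the two ends of the path at ωB97M-V/def2-TZVP//B3LYP-D3(BJ)/def2-SVP in the gas phase. Against the geometry's own level, in electronic energy in the gas phase, the change from B3LYP-D3(BJ)/def2-SVP to ωB97M-V/def2-TZVP//B3LYP-D3(BJ)/def2-SVP raises the barrier, counted from the minimum at the reactant end of the path, by 9.8 kcal/mol.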